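The groups at the reacting atoms stand in the drawing itself: `O=[C:7]=[CH:1]Cl.CCC(C)=[C:3]=[O:6]>>CC/C(C)=[C:3]1/[C@H:1](Cl)[C:7](=O)[O:6]1`. As drawn, from left to right, this step is a [2+2] cycloaddition of two ketenes to a 4-alkylidene beta-lactone (the diketene type).

What sits on each molecule? The left-hand molecule, `O=[C:7]=[CH:1]Cl`, is a ketene whose end carbon C1 bears one chlorine and one hydrogen. C1 is double-bonded to the central carbon C7, and C7 carries the unlabelled ketene oxygen. The right-hand molecule, `CCC(C)=[C:3]=[O:6]`, is a ketene too. Its central carbon C3 is double-bonded to O6 on one side and, on the other, to an unlabelled carbon that bears a methyl group and an ethyl group.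

Which new bonds join the two molecules? Two bonds form. C1-C3 is a new bond from the chlorine-bearing carbon to the central carbon of the other ketene. C7-O6 is a new bond from the central carbon of the chlorine-bearing ketene to the oxygen of the other ketene.

What happens to the bonds already there? C1-C7 drops to a single bond, and C3-O6 drops to a single bond. Nothing breaks as drawn. The double bond from C3 to the carbon with the methyl and ethyl groups stands on both sides of the arrow, and so does the double bond from C7 to its unlabelled oxygen.

What is new in the product? The product, `CC/C(C)=[C:3]1/[C@H:1](Cl)[C:7](=O)[O:6]1`, holds a four-membered ring of three carbons and one oxygen. C1 now bears chlorine, hydrogen and two ring neighbours, and it is drawn as a stereocentre. O6 is now the ring oxygen.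

Electronic energies in the gas phase, barriers from the separated molecules; both levels on geometries from B3LYP-D3(BJ)/def2-SVP. 16.6 kcal/mol at B3LYP-D3(BJ)/def2-SVP, 19.6 kcal/mol at ωB97M-V/def2-TZVP: this step's barrier moves by +3.0 kcal/mol between the two. The 266 steps of its class computed alike show +2.4 kcal/mol in the median for that change, eight of ten between +0.7 kcal/mol and +3.4 kcal/mol: this step lies inside that span. In eight of ten or more of these steps the class's median, added to the barrier at B3LYP-D3(BJ)/def2-SVP, gave the barrier at ωB97M-V/def2-TZVP to within 1.7 kcal/mol: on a next step of the class computed alike allow for that much. Tried on this step: 19.0 kcal/mol expected, 19.6 kcal/mol found at ωB97M-V/def2-TZVP: off by 0.6 kcal/mol, inside the allowance.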